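Start with `C[N+:1](C)([O-:4])[CH2:2][CH2:3]C1CC1` as drawn. N1 carries two methyl groups and the oxygen O4, with a formal plus on the nitrogen and a formal minus on the oxygen. C2 is a methylene group on N1, and C3 next to it bears the cyclopropyl group and H3. Which bonds must change? H3-O4 forms, H3-C3 breaks, C2-N1 breaks, and C3-C2 rises to a double bond. Out come `CN(C)O` and `C=CC1CC1`.

What would you predict from that? The forecaster reasoned that O4 would take H3 in one cyclic step while C2-N1 would break. It reasoned that the strong new H3-O4 bond should compensate for the cost. The cyclopropyl group should lower the barrier slightly. The forecaster argued that the H3-O4 bond and the relief of charge separation should outweigh the lost bonds, and it concluded that the step should run downhill in electronic energy.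

So how high is the barrier? To answer, you need a convention: unless something else is named, an energy here is an electronic energy at ωB97M-V/def2-TZVP on geometries from B3LYP-D3(BJ)/def2-SVP in the gas phase, and a barrier is counted from the reactant at its lowest located minimum. For this saddle point the calculation gives a barrier in electronic energy above the reactant at its lowest located minimum at ωB97M-V/def2-TZVP//B3LYP-D3(BJ)/def2-SVP in the gas phase that comes to 29.3 kcal/mol. The blind forecast of 27.0 kcal/mol for the barrier in electronic energy above the reactant at its lowest located minimum at ωB97M-V/def2-TZVP//B3LYP-D3(BJ)/def2-SVP in the gas phase lies 2.3 kcal/mol under the calculated value. And the step as a whole? It carries a 6.3 kcal/mol reaction energy in electronic energy between the separate, relaxed molecules of the two sides at ωB97M-V/def2-TZVP//B3LYP-D3(BJ)/def2-SVP in the gas phase. The blind forecast of -8.0 kcal/mol for the reaction energy in electronic energy between the separate, relaxed molecules of the two sides at ωB97M-V/def2-TZVP//B3LYP-D3(BJ)/def2-SVP in the gas phase lies 14.3 kcal/mol under the calculated value.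

Now, which barrier do you mean when you quote one? Zero-point energy is the vibrational energy that every molecule keeps even at absolute zero. With that term included you get a barrier in electronic energy with zero-point energy above the reactant at its lowest located minimum at ωB97M-V/def2-TZVP//B3LYP-D3(BJ)/def2-SVP in the gas phase that comes to 24.7 kcal/mol. Next comes enthalpy, with a barrier in enthalpy above the reactant at its lowest located minimum at ωB97M-V/def2-TZVP//B3LYP-D3(BJ)/def2-SVP in the gas phase that comes to 24.8 kcal/mol. The harmonic treatment then brings a barrier in free energy (harmonic, 1 atm) above the reactant at its lowest located minimum at ωB97M-V/def2-TZVP//B3LYP-D3(BJ)/def2-SVP in the gas phase that comes to 24.8 kcal/mol. Treat the low modes after Grimme and you have a barrier in free energy (low modes after Grimme, 1 atm) above the reactant at its lowest located minimum at ωB97M-V/def2-TZVP//B3LYP-D3(BJ)/def2-SVP in the gas phase that comes to 24.7 kcal/mol. What about the standard state? Here you find a barrier in free energy (harmonic, 1 M) above the reactant at its lowest located minimum at ωB97M-V/def2-TZVP//B3LYP-D3(BJ)/def2-SVP in the gas phase that comes to 24.8 kcal/mol, and beside it a barrier in free energy (low modes after Grimme, 1 M) above the reactant at its lowest located minimum at ωB97M-V/def2-TZVP//B3LYP-D3(BJ)/def2-SVP in the gas phase that comes to 24.7 kcal/mol.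

What happens if you keep the geometries and change only the level? Keeping the structures of the saddle point and of the minima on both sides as B3LYP-D3(BJ)/def2-SVP gave them, the barrier in electronic energy above the reactant at its lowest located minimum in the gas phase is 20.2 kcal/mol at B3LYP-D3(BJ)/def2-SVP, 30.2 kcal/mol at M06-2X/def2-TZVP, 21.3 kcal/mol at PBE0-D3(BJ)/def2-SVP, 28.3 kcal/mol at ωB97X-D/def2-TZVP and 29.3 kcal/mol at ωB97M-V/def2-TZVP. Now take the shifts one at a time. Set against B3LYP-D3(BJ)/def2-SVP, PBE0-D3(BJ)/def2-SVP//B3LYP-D3(BJ)/def2-SVP raises the barrier, counted from the reactant at its lowest located minimum, by 1.1 kcal/mol, both in electronic energy in the gas phase. Next, set against B3LYP-D3(BJ)/def2-SVP, ωB97X-D/def2-TZVP//B3LYP-D3(BJ)/def2-SVP raises the barrier, counted from the reactant at its lowest located minimum, by 8.1 kcal/mol, both in electronic energy in the gas phase. And finally, set against B3LYP-D3(BJ)/def2-SVP, M06-2X/def2-TZVP//B3LYP-D3(BJ)/def2-SVP raises the barrier, counted from the reactant at its lowest located minimum, by 9.9 kcal/mol, both in electronic energy in the gas phase.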